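`O=c1o[cH:8][cH:1][cH:3][c:5]1C(F)(F)F.CS[C:6]#[CH:2]>>CS[C:6]1=[CH:2][C@H:8]2OC(=O)[C@:5]1(C(F)(F)F)[CH:3]=[CH:1]2`

`O=c1o[cH:8][cH:1][cH:3][c:5]1C(F)(F)F.FC(F)(F)[C:6]#[CH:2]>>O=C1O[C@@H:8]2[CH:1]=[CH:3][C@@:5]1(C(F)(F)F)[C:6](C(F)(F)F)=[CH:2]2`

One class holds both reactions shown: taken from left to right as drawn, either one is a Diels-Alder reaction of a 2-pyrone with an alkyne.

Same in both: the left-hand side holds the one pyrone, its ring running from the carbonyl carbon through the ring oxygen to C8, C1, C3 and C5, with a trifluoromethyl group on C5, right beside the carbonyl carbon. That group belongs to both members. Its partner on the left-hand side is a terminal alkyne in each case, with C6 triple-bonded to C2 and a hydrogen on C2.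

The right-hand side of each reaction is one bridged bicycle, with C5 and C8 as the bridgehead atoms. A new six-membered carbon ring runs through C5, C6, C2, C8, C1 and C3. Two new bonds appear: C5-C6 forms, and C8-C2 forms. No bond breaks as drawn. C6-C2 goes from a triple to a double bond. C3-C1 rises to a double bond. C5-C3 drops to a single bond. C1-C8 drops to a single bond.

The one group that differs is the group on C6. The methylthio member has a methylthio group there, attached through sulfur; the trifluoromethyl member has a second trifluoromethyl group there. On the left-hand side this group sits on an alkyne carbon. On the right-hand side it sits on the same atom, now a ring alkene carbon bonded to C5 and C2. On both sides, then, it is directly on an atom whose bonds change.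

Either member's reaction energy is a difference between the separate, relaxed molecules of the two sides: right-hand side less left-hand side; which member has the lower, that is the more negative, reaction energy is said only for differences above 1.0 kcal/mol; the reaction energies compared are electronic ones, for the gas phase; the four numbers rest on the structures optimised at B3LYP-D3(BJ)/def2-SVP.

Taken at B3LYP-D3(BJ)/def2-SVP, the reaction energy is -36.0 kcal/mol in the methylthio member's case and -39.7 kcal/mol in the trifluoromethyl member's: the trifluoromethyl member is lower in reaction energy by 3.7 kcal/mol.

At B3LYP-D3(BJ)/def2-TZVP the reaction energy of the methylthio member is -27.1 kcal/mol and that of the trifluoromethyl member -30.2 kcal/mol: the trifluoromethyl member is lower in reaction energy by 3.1 kcal/mol.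

Subtracting the methylthio member's reaction energy from the trifluoromethyl member's gives the energy of a formal exchange: the trifluoromethyl member's reaction forwards, the methylthio member's backwards.

The shifts from B3LYP-D3(BJ)/def2-SVP to B3LYP-D3(BJ)/def2-TZVP are +8.9 kcal/mol (the methylthio member) and +9.5 kcal/mol (the trifluoromethyl member); that takes the difference from -3.7 kcal/mol to -3.1 kcal/mol: a change of 0.6 kcal/mol.

From 320 reactions of this class 550 pairs were formed and counted: 0.6 kcal/mol is the median size of a difference's change, 7.0 kcal/mol that of a reaction energy's shift; in eight pairs out of ten the change is 1.0 kcal/mol or less; 430 pairs can be ranked at B3LYP-D3(BJ)/def2-SVP, and at B3LYP-D3(BJ)/def2-TZVP the ranking is unchanged in 391, reversed in none and lost, as too close, in 39; the pairs counted for the class include this pair.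

For a pair of the class that was not counted, take the difference as it stands at B3LYP-D3(BJ)/def2-SVP and use that value at B3LYP-D3(BJ)/def2-TZVP: eight pairs out of ten stay within 1.0 kcal/mol; in 391 of the 430 ranked pairs the lower member stays the same; single reaction energies are shifted at least twice as much, 7.0 kcal/mol against 0.6 kcal/mol in the median; the accuracy of either level is not what these counts test.

This pair's own difference changes by 0.6 kcal/mol between the two settings, within the rule's 1.0 kcal/mol; and the trifluoromethyl member keeps the lower reaction energy from B3LYP-D3(BJ)/def2-SVP to B3LYP-D3(BJ)/def2-TZVP.

How often such an estimate holds was counted on some computed cases of the class; for further cases it may hold less often.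

With the geometries unchanged, a better level, ωB97M-V/def2-TZVP, gives reaction energies of -37.3 kcal/mol for the methylthio member and -40.9 kcal/mol for the trifluoromethyl member.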